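Here is what we have on the board today: `C/[CH:3]=[CH:6]/[C:8](C)(C)[O:1][C:9]#[N:7]>>C[C@@H:3]([CH:6]=[C:8](C)C)[N:7]=[C:9]=[O:1]`.

To the forecaster, the first thing on seeing these structures was a cyclic arrangement in which both bonds would change at once. As drawn, from left to right, this step is a [3,3]-sigmatropic rearrangement of an allylic cyanate or thiocyanate to an isocyanate or isothiocyanate.

Let us read the drawing slowly, as anyone at this board can. O1 is bound to C8, and C8 also carries two methyl groups. At the other end of the chain stands C3, which carries one methyl group and is double-bonded to C6. C9 links O1 to N7 in the cyano group. Walking round from O1 through C9, N7, C3 and C6 back to C8, we count six atoms. O1-C8 breaks and N7-C3 forms. C6-C3 drops to a single bond, N7-C9 drops to a double bond, C8-C6 rises to a double bond, and C9-O1 rises to a double bond as well. The right-hand side is an isocyanate.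

The forecaster expected a strongly downhill step because the cumulated isocyanate should be far more stable than the oxygen-bound nitrile. The forecaster argued that the barrier would be set mostly by the cost of stretching the carbon-oxygen bond and reorganizing the pi system. The forecaster judged that the tertiary carbon would make O1-C8 weaker and more willing to lengthen. It expected the new trisubstituted alkene between C6 and C8 to stabilize the transition state as well. The forecaster concluded that both effects should lower the barrier. The forecaster reasoned that breaking at a tertiary carbon should run ahead of making, which would leave O1-C8 stretched well past its normal length. It expected N7-C3 to stand shorter than O1-C8 at the transition state. The forecaster thought the release of energy would pull the transition state toward the reactant side. It reasoned that the near symmetry of the two lengths would keep the transition state central.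

Now we turn to what the calculation has for this step. Unless something else is named, an energy here is an enthalpy at ωB97M-V/def2-TZVP on geometries from B3LYP-D3(BJ)/def2-SVP in the gas phase and a barrier is counted from the minimum at the reactant end of the path. The transition state carries a single imaginary frequency of 198i cm-1. For the height of the climb we find a 13.5 kcal/mol barrier in enthalpy above the minimum at the reactant end of the path at ωB97M-V/def2-TZVP//B3LYP-D3(BJ)/def2-SVP in the gas phase. The blind forecast of 21.0 kcal/mol for the barrier in enthalpy above the minimum at the reactant end of the path at ωB97M-V/def2-TZVP//B3LYP-D3(BJ)/def2-SVP in the gas phase turned out 7.5 kcal/mol too high. Looking from end to end, the calculation has a -21.7 kcal/mol reaction energy in enthalpy between the minima at the two ends of the path at ωB97M-V/def2-TZVP//B3LYP-D3(BJ)/def2-SVP in the gas phase.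

Next we walk round the ring and take the bonds one at a time. The bond that breaks begins with an O1-C8 distance of 1.52 Å at the reactant end of the path and reaches an O1-C8 distance of 2.14 Å at the transition state. The forecast of 2.15 Å for O1-C8 turned out 0.01 Å too long, which counts as a hit. The new bond on the nitrogen side has an N7-C3 distance of 1.46 Å at the product end of the path, set against an N7-C3 distance of 2.53 Å at the transition state. The forecast of 2.05 Å for N7-C3 turned out 0.48 Å too short.

One more convention goes on the board. The bond orders are of Wiberg's kind, in the IAO basis and the charges are IAO charges, at B3LYP-D3(BJ)/def2-SVP. Our two reacting bonds show an N7-C3 bond order of 0.14 at the transition state and an O1-C8 bond order of 0.25. Around C9 we find a C9-O1 bond order of 1.52 beside an N7-C9 bond order of 2.39. Around C6 the optimised structure has a C8-C6 bond order of 1.34 beside a C6-C3 bond order of 1.56.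

Now the charges, atom by atom. At the oxygen we set O1 with a charge of -0.31 e at the reactant end of the path beside O1 with a charge of -0.43 e at the transition state. At the nitrogen we set N7 with a charge of -0.33 e at the reactant end of the path beside N7 with a charge of -0.45 e at the transition state. For the carbon that gives up the oxygen we have C8 with a charge of 0.24 e at the reactant end of the path beside C8 with a charge of 0.21 e at the transition state. For the carbon that receives the nitrogen we have C3 with a charge of -0.09 e at the reactant end of the path beside C3 with a charge of 0.02 e at the transition state.

Turning to the motion itself, of the stretching of the two forming and breaking bonds in the imaginary mode, O1-C8 makes up 56%. How do the changes run? Along the path the bonds change in one stage. On the sequence, along the path O1-C8 changes before N7-C3. O1-C8 is further along than N7-C3 at the transition state. In numbers, O1-C8 stands at 68% of its change in bond order at the transition state, and N7-C3 stands at 15% of its change in bond order. On average the two forming and breaking bonds stand at 41% of their change in bond order. The blind forecast that the transition state would be central holds: the transition state is central.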